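`FC(F)(F)[C:1]([CH:10]=[C:4]=[O:5])=[O:7].Cl[C:8]#[CH:3]`

Notes for later, so I can rebuild this step from the drawing alone. C1 carries the trifluoromethyl group and the carbonyl oxygen O7. C10 sits next to it with one hydrogen and is bonded to the ketene carbon C4, which bears O5. On the alkyne, chlorine sits on C8 and hydrogen on C3.

The reaction as drawn: `FC(F)(F)[C:1]([CH:10]=[C:4]=[O:5])=[O:7].Cl[C:8]#[CH:3]>>FC(F)(F)[c:1]1[cH:10][c:4](=[O:5])[c:8](Cl)[cH:3][o:7]1`

As drawn, from left to right, this step is a [4+2] cycloaddition of an alpha-oxoketene with an alkyne to a 4H-pyran-4-one.

Two bonds form, O7-C3 and C4-C8. The ketene carbon joins the chlorine-bearing carbon, and O7 joins the carbon that bears hydrogen. The drawn product is a six-membered ring. On the drawing, C1-C10 rises to a double bond, O7-C1 drops to a single bond and C10-C4 drops to a single bond. The triple bond of the alkyne ends up as a ring double bond.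

The forecaster reasoned that C4 would be the most electrophilic site in the system. It reasoned that the trifluoromethyl group on C1 would make C4 more electrophilic still. The forecaster thought the lone pairs on chlorine would polarize the triple bond toward that attack, which is probably mistaken: their donation would enrich the far carbon C3 rather than C8, the carbon that joins C4. The forecaster expected C4-C8 to develop first. O7-C3 was thought to close only once the carbon-carbon bond was essentially made. The forecaster pictured one saddle with a recognizable second phase of ring closure behind it, and it concluded that the path would run in two stages. The forecaster expected the transition state to be central. The forecaster reasoned that the electrophilic C4 should help the barrier and that a poor nucleophile in the alkyne should hurt it.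

Conventions for everything below. The level is B3LYP-D3(BJ)/def2-SVP in the gas phase and the energies are given in electronic energy, unless something else is named; a barrier is counted from the complex of the two partners. The bond orders are of Wiberg's kind, in the IAO basis.

Where does the transition state lie? The transition state lies at 32% of the stretch of the path in which the bonds change. Look at O7-C3 and C4-C8 there: 32% into the stretch of the path in which the bonds change, the electronic energy at B3LYP-D3(BJ)/def2-SVP in the gas phase stands at 22.0 kcal/mol above the complex of the two partners; O7-C3 is 2.14 Å long (bond order 0.22), C4-C8 is 2.19 Å long (0.28). The blind forecast that the transition state would be central does not hold: the two forming bonds have made 23% of their change in bond order at the transition state, on average: by that measure (under 40% early, over 60% late) it is early; where it lies on the way, in per cent of the stretch, is another measure.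

Now the height. The calculation gives a barrier in electronic energy above the complex of the two partners at ωB97M-V/def2-TZVP//B3LYP-D3(BJ)/def2-SVP in the gas phase that comes to 27.9 kcal/mol. The path's own energies have a barrier in electronic energy above the complex of the two partners at B3LYP-D3(BJ)/def2-SVP in the gas phase that comes to 22.0 kcal/mol. The blind forecast of 20.0 kcal/mol for the barrier in electronic energy above the complex of the two partners at B3LYP-D3(BJ)/def2-SVP in the gas phase came out 2.0 kcal/mol too low, which counts as a hit.

Do C4-C8 and O7-C3 change together or one after the other? C4-C8 is half changed at 49% of the stretch of the path in which the bonds change; O7-C3 is half changed at 55% of that stretch. The blind forecast that C4-C8 would change before O7-C3 along the path has the numbers leaning its way: they put C4-C8 ahead, though not by enough on every measure for a firm call.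

And the shape of the path? The forecast that the path would run in two stages does not hold: the path has a single stage.

Look again at O7-C3 and C4-C8: 97% into the stretch of the path in which the bonds change, the electronic energy at B3LYP-D3(BJ)/def2-SVP in the gas phase stands at 37.3 kcal/mol below the complex of the two partners; O7-C3 is 1.49 Å long (bond order 0.99), C4-C8 is 1.53 Å long (0.98).

The point at 97% of that stretch is not the path's end: its energy stands 23.5 kcal/mol above the minimum at the product end of the path. The whole path has a reaction energy of -60.8 kcal/mol in electronic energy between the minima at the two ends of the path at B3LYP-D3(BJ)/def2-SVP in the gas phase.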